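At the reactant end of the path, before any bond has started to change, two separate molecules are present, and each still has the bonding of its drawn structure. The reaction as drawn is `N#CC[C:6]#[N+:8][S-:4].FC(F)(F)Oc1cccc([CH:3]=[O:9])c1>>N#CC[C:6]1=[N:8][S:4][C@@H:3](c2cccc(OC(F)(F)F)c2)[O:9]1`. As drawn, from left to right, this step is a 1,3-dipolar cycloaddition of a nitrile sulfide to a carbonyl group.

The nitrile sulfide is a short open chain that ends in sulfur. Its reacting part runs C6, N8, S4. C6 and N8 share a triple bond, and N8 carries a formal positive charge. S4 is bonded to N8 and to no other atom, and it carries a formal negative charge. The substituent on C6 is a cyanomethyl group: a methylene carbon attached directly to C6 and bearing a cyano group. That cyano group stands unchanged on both sides of the reaction.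

The second molecule is a benzaldehyde. Its reacting part is the carbonyl group, in which C3 is doubly bonded to O9. C3 bears a hydrogen and the benzene ring, and the ring carries a trifluoromethoxy group meta to C3. O9 bears no other group.

Reading across the arrow, two new bonds appear. C6-O9 forms between the carbon of the nitrile sulfide and the carbonyl oxygen. S4-C3 forms between the sulfur and the carbonyl carbon. C6-N8 drops to a double bond, and O9-C3 drops to a single bond. None of the drawn bonds breaks, and N8 and S4 stay joined to each other.

The product holds a five-membered ring. Going round it, the atoms run C6, N8, S4, C3, O9 and back to C6. The formal charges of the nitrile sulfide are gone from the drawn product. C6 now bears the cyanomethyl group and O9, and it keeps a double bond to N8. S4 has two neighbours, N8 and C3, and O9 bridges C3 and C6. C3 has become a stereocentre, drawn as a single configuration, and it bears the hydrogen, the benzene ring, S4 and O9.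

Energies are electronic, at B3LYP-D3(BJ)/def2-SVP in the gas phase, counted from the complex of the two partners; how far a bond has come means the share made of its change in Wiberg bond order between the path's two ends. 11.1 kcal/mol up to the saddle point, -21.1 kcal/mol from end to end of the path. The saddle point has C6-O9 at 1.92 Å (bond order 0.34) and S4-C3 at 2.61 Å (bond order 0.34). On the mean the two forming bonds have come 34% of their way at the saddle point; the 56 steps of its class computed alike show a median of 32%, eight of ten between 29% and 34%: this step lies at the upper edge of that span, within a point of its end. Up to a reaction energy of -23.5 kcal/mol, their median, these steps make up the more downhill half, with saddle points at a median of 31%; the other half at 32%: within a point of each other: in this class the two halves do not part; this step is of the less downhill half. Beside two other classes computed alike, from the most downhill on, each with its median reaction energy and the median of how far the bonds have come at its saddle points: 177 steps of the kind an epoxidation of an alkene by a peracid (the Prilezhaev reaction): -53.6 kcal/mol, 27%; this step's own class, 56 steps: -23.5 kcal/mol, 32%; 624 steps of the kind a [1,5]-sigmatropic hydrogen shift: -1.7 kcal/mol, 49%. Eight of ten or more of the steps of this step's class keep within 3 points of its median; allow for as much on a next step of the class. This step's reaction energy is better taken from ωB97M-V/def2-TZVP, which on the same geometries gives -32.3 kcal/mol. At ωB97M-V/def2-TZVP the median reaction energy for this step's class would be about -36 kcal/mol in place of -23.5 kcal/mol.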